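In `C[C:4](=[CH2:6])[CH-:3][N+:5](c1ccc(Cl)cc1)=[CH2:9]>>C[C:4]1=[CH:3][N:5](c2ccc(Cl)cc2)[CH2:9][CH2:6]1`, a methyl group sits on C4, next to the methylene end C6, and a para-chlorophenyl group sits on N5, next to the methylene end C9. The step drawn here, read from left to right, is a 1,5-electrocyclisation of a C-vinyl azomethine ylide. The reactant is an open chain of five heavy atoms in the order C6, C4, C3, N5, C9. C6 is joined to C4 by a double bond, C4 to C3 and C3 to N5 by single bonds, and N5 to C9 by a double bond. C3 carries one hydrogen and the formal negative charge, and N5 carries the formal positive charge. The product is a five-membered ring with no formal charge. C9-C6 forms and closes this ring. C4-C6 drops to a single bond, and so does N5-C9. C3-C4 rises to a double bond, which stands directly on N5 through C3. In the product, N5 has three single bonds: to C3, to C9 and to the aryl ring. Barriers are heights above the reactant at its lowest located minimum; a solvent model enters by single points alone, on the geometries optimised in the gas phase; all barriers rest on electronic energies from B3LYP-D3(BJ)/def2-SVP. From a conductor-like polarizable continuum model of acetonitrile to the SMD (solvation model based on density) continuum model of acetonitrile this step's barrier goes from 8.0 kcal/mol to 7.5 kcal/mol: the change of model shifts the barrier by -0.5 kcal/mol. Among the steps counted for the class, 169 in all, a median shift of -0.5 kcal/mol is found, and a span of -0.6 kcal/mol to -0.3 kcal/mol for eight of ten; this step belongs to those counted and lies within that span. Where a further step of this class comes in, to get the barrier in the SMD model of acetonitrile, take 0.5 kcal/mol off the one in the conductor-like model of acetonitrile, plus or minus 0.2 kcal/mol, the farthest that the span runs from its median; the margin tells how well the one model's barrier can stand in for the other's, nothing on either model's accuracy. For the step at hand, 8.0 kcal/mol less 0.5 kcal/mol gives 7.5 kcal/mol, the very value computed in the SMD model of acetonitrile, to the tenth; had nothing been taken off, 0.5 kcal/mol would lie between the two.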